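Here is the step on the board, and I want you to read it from the left: `C[N+:9](=[CH2:8])[N-:7]C(=O)C(F)(F)F.OC[C:5]#[CH:2]>>C[N:9]1[CH2:8][CH:2]=[C:5](CO)[N:7]1C(=O)C(F)(F)F`.

The forecaster thought at once of a three-atom dipole meeting a two-atom component. The step drawn here, read from left to right, is a 1,3-dipolar cycloaddition of an azomethine imine to an alkyne. Partner A is `[CH2:8]=[N+:9](C)[N-:7]C(=O)C(F)(F)F`, which bears N7, C8 and N9, and partner B is `[CH:2]#[C:5]CO`, which bears C2 and C5.

Now go through the atoms with me. N9 carries the methyl group, a formal positive charge and a double bond to C8. N7 carries the formal negative charge and the trifluoroacetyl group. On the alkyne, C2 is the terminal carbon and C5 bears the hydroxymethyl group. Two bonds form, C8-C2 and N7-C5. N7 and N9 are already bonded, so a five-membered ring closes. C8-N9 drops to a single bond, and C2-C5 is a double bond in the ring of the product.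

What would you say about the barrier, with only these drawings in front of you? The forecaster reasoned that the trifluoroacetyl group would pull electron density out of the N7 end and leave the dipole less reactive. The forecaster argued that the linear alkyne would have to bend and that this would make it a slow partner. Both effects were expected to push the barrier up.

And which bond should get going sooner? The forecaster reasoned that C8 would be the more electrophilic end of the dipole and that the exposed terminal carbon C2 would be the softer partner. C8-C2 was therefore expected to be clearly shorter than N7-C5 at the transition state. The forecaster judged that the transition state would be central.

Now let us open the calculation. Unless something else is named, an energy here is an electronic energy at ωB97M-V/def2-TZVP on geometries from B3LYP-D3(BJ)/def2-SVP in the gas phase and a barrier is counted from the separated molecules.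

How high is the pass? The calculation gives a barrier of 5.6 kcal/mol above the separated molecules, in electronic energy at ωB97M-V/def2-TZVP//B3LYP-D3(BJ)/def2-SVP in the gas phase. The blind forecast of 18.0 kcal/mol for the barrier in electronic energy above the separated molecules at ωB97M-V/def2-TZVP//B3LYP-D3(BJ)/def2-SVP in the gas phase turned out 12.4 kcal/mol too high.

And what lies beyond the pass? The full step comes out with a reaction energy of -63.7 kcal/mol between the separate, relaxed molecules of the two sides, in electronic energy at ωB97M-V/def2-TZVP//B3LYP-D3(BJ)/def2-SVP in the gas phase.

Next, look at the two molecules as they meet. Which pair of frontier orbitals stands closer? The gap from the HOMO of partner A to the LUMO of partner B at B3LYP-D3(BJ)/def2-SVP, 7.4 eV, is larger than the gap from the HOMO of partner B to the LUMO of partner A at B3LYP-D3(BJ)/def2-SVP, 5.2 eV. What does each molecule pay for its change of shape? The electronic distortion energy of partner A at B3LYP-D3(BJ)/def2-SVP in the gas phase, 16.6 kcal/mol, is larger than that of partner B, 9.9 kcal/mol. Against that, you have an electronic interaction energy of -29.2 kcal/mol between the two distorted partners at the transition state at B3LYP-D3(BJ)/def2-SVP in the gas phase.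

Now the geometry of the transition state. The optimised structure has C8-C2 at 2.00 Å at the transition state. The forecast of 2.22 Å for C8-C2 turned out 0.22 Å too long. For scale, the path ends with C8-C2 at 1.51 Å at the product end of the path.

Across the other gap you find N7-C5 at 2.62 Å at the transition state. The forecast of 2.45 Å for N7-C5 turned out 0.17 Å too short. Its partner value in the ring is N7-C5 at 1.43 Å at the product end of the path.

How far have the bonds come, then? Bond orders are Wiberg bond orders in the IAO basis and charges are IAO charges, at B3LYP-D3(BJ)/def2-SVP. The bond order of C8-C2 at the transition state, 0.44, is larger than that of N7-C5, 0.15. Beside them you find C8-N9 with a bond order of 1.36 at the transition state and C2-C5 with a bond order of 2.47.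

Look at the alkyne carbons as well. At C5 you begin with a charge of -0.04 e on C5 at the reactant end of the path and arrive at a charge of 0.02 e on C5 at the transition state. At C2 you begin with a charge of -0.24 e on C2 at the reactant end of the path and arrive at a charge of -0.23 e on C2 at the transition state.

Back to the two new bonds, on a common scale: C8-C2 stands at 43% of its change in bond order, and N7-C5 stands at 14% of its change in bond order. Along the path C8-C2 changes before N7-C5, and the path has a single stage. The two forming bonds have made 29% of their change in bond order on average at the transition state. The blind forecast that the transition state would be central does not hold: this is an early transition state.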